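`c1ccc(-[c:9]2[n:4][cH:8][cH:11][n:3][n:7]2)cc1.CS[CH:1]=[CH2:2]>>CS[C@@H:1]1[C@:9]2(c3ccccc3)[N:4]=[CH:8][C@@H:11]([N:3]=[N:7]2)[CH2:2]1`

`C[c:9]1[n:4][cH:8][cH:11][n:3][n:7]1.CS[CH:1]=[CH2:2]>>CS[C@@H:1]1[C@:9]2(C)[N:4]=[CH:8][C@@H:11]([N:3]=[N:7]2)[CH2:2]1`

Each of the two reactions drawn here, read from left to right, is a Diels-Alder reaction of an azine with an alkene or allene.

What stays the same in both reactions is the alkene and the ring skeleton that receives it. In the alkene partner, C1 carries a sulfur atom, which bears a methyl group of its own, and C2 is a methylene end. The azine is a six-membered ring of three nitrogen atoms and three carbon atoms. Around that ring the atoms run C9, N4, C8, C11, N3, N7 and back to C9. Two bonds form, C9-C1 and C11-C2, and the drawing has no bond that breaks. The alkene's C1-C2 drops to a single bond. Inside the azine, C9-N7, C9-N4, N3-C11 and C8-C11 each drop to a single bond, while N7-N3 and N4-C8 each rise to a double bond. The one group that is changed sits on C9: a phenyl group in the phenyl member, a methyl group in the methyl member. It therefore stands directly on a reacting atom, one that gains a bond, and that bond runs to C1, the carbon bearing sulfur. Each product is a bridged bicyclic molecule in which C9 and C11 are the bridgeheads, joined through N4 and C8, through N7 and N3, and through C1 and C2. The changed group remains on C9, and the sulfur remains on C1, the atom next to it.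

A gap is called only where it is larger than 1.0 kcal/mol; the two barriers have one kind of zero: the separated molecules; the energies in both media rest on the geometries optimised in the gas phase; the kind of energy and the level stay the same throughout: electronic energy, at B3LYP-D3(BJ)/def2-SVP.

The phenyl member comes to a barrier of 13.1 kcal/mol in the gas phase, the methyl member to one of 17.7 kcal/mol; between the two lies a gap of 4.6 kcal/mol, the phenyl member being the lower.

The phenyl member's barrier stands at 13.1 kcal/mol and the methyl member's at 17.9 kcal/mol in a conductor-like polarizable continuum model of toluene: the two lie 4.8 kcal/mol apart, and the phenyl member has the lower barrier.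

With the change of medium the phenyl member's barrier moves by 0.0 kcal/mol and the methyl member's by +0.2 kcal/mol; taken as the methyl member's barrier less the phenyl member's, the gap is +4.6 kcal/mol in the gas phase and +4.8 kcal/mol in the conductor-like model of toluene, a move of 0.2 kcal/mol.

With 406 pairs of 314 reactions of this class counted, barriers move by 0.5 kcal/mol in the median, gaps by 0.3 kcal/mol, each taken without its sign; in eight of ten pairs the gap moves by 0.7 kcal/mol at most; of the 254 pairs whose gap is called in the gas phase, the order is kept in the conductor-like model of toluene by 222, turned round by none and too close to call for 32; this pair is among those counted.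

Should a further pair of this class come up, the gap in the gas phase stands for the gap in the conductor-like model of toluene, give or take 0.7 kcal/mol in eight cases of ten; a barrier by itself moves by 0.5 kcal/mol in the median, more than a gap (0.3 kcal/mol) but less than twice as far; these numbers leave aside how near the continuum model comes to the truth.

Here the gap moves by 0.2 kcal/mol and so lies within the 0.7 kcal/mol that eight of ten keep; the pair's order holds: the phenyl member has the lower barrier in the gas phase and in the conductor-like model of toluene.

How often such an estimate holds was counted on some computed cases of the class; for further cases it may hold less often.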